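Bonds first, as you read them from `C/[N:2]=[C:1](\[NH2:6])[NH:7][C:5](=O)O>>C[N:2]=[C:1]=[NH:7].O=[C:5](O)[NH2:6]`: C5-N6 forms, and N7-C5 and C1-N6 break. A class here gathers steps in which the same bonds change; in this step a carbon-nitrogen bond forms, two carbon-nitrogen bonds break and a carbon-nitrogen single bond becomes a double bond; its fellow members are steps that start from one molecule, from a public data set, recomputed here. Of a structure only the changing bonds, and which of them have an atom in common, decide on membership; 10 non-hydrogen atoms is the largest member's size.

What do you have on the left? One molecule, a guanidine with a methyl group on N2 and a carboxyl group on N7. C1 carries three nitrogens: N2 by a double bond, N6 and N7 by single bonds. N6 is an amino group with two hydrogens, and N7 has one hydrogen. C5 bears a carbonyl oxygen and a hydroxyl group, and its third bond goes to N7. Where does the amino group go? Look at N6: C1-N6 breaks and C5-N6 forms, which hands the amino nitrogen from C1 over to C5. What happens at the carboxyl carbon? N7-C5 breaks, and N7-C1 rises to a double bond. At the saddle point four of the five labelled atoms form a ring, C1, N6, C5 and N7, with N2 outside it. And what stands on the right? Two molecules: a carbodiimide in which C1 bears N2 and N7 by double bonds, and carbamic acid, in which C5 now bears N6.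

Barriers from the minimum at the reactant end of the path, in electronic energy, in the gas phase, on geometries optimised at B3LYP-D3(BJ)/def2-SVP. -0.1 kcal/mol: by so much this step's barrier moves from B3LYP-D3(BJ)/def2-SVP, 63.2 kcal/mol, to ωB97M-V/def2-TZVP, 63.1 kcal/mol. Eight of ten of the 162 steps of its class computed alike show a move between -2.4 kcal/mol and +4.5 kcal/mol, with a median of +0.1 kcal/mol: this step lies inside that span. A small median move, +0.1 kcal/mol: the allowance is what to mind; the barrier at ωB97M-V/def2-TZVP of a next step computed alike is estimated by its barrier at B3LYP-D3(BJ)/def2-SVP with the class's median added, give or take 4.4 kcal/mol: of the steps counted, eight of ten or more bear that out. 0.1 kcal/mol is this step's miss with nothing added, 0.2 kcal/mol its miss with the median added (63.2 kcal/mol gives 63.3 kcal/mol, against 63.1 kcal/mol at ωB97M-V/def2-TZVP); the second is within the allowance; on this step the median added makes the miss larger, not smaller. This step is one of the 162 steps counted.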